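`NC(=O)[c:3]1o[n:9][c:7](O)[cH:4]1`

What do you see on the atoms that react? Read it from the drawing: C3 carries the primary amide group, C7 carries a hydroxyl group, C4 between them carries one hydrogen, and N9 carries no substituent: `NC(=O)[c:3]1o[n:9][c:7](O)[cH:4]1>>NC(=O)[C:3]12O[N:9]1[C:7](O)=[CH:4]2`. The steps of one class all share one pattern of changing bonds between the same elements; in this step a carbon-nitrogen bond forms, an aromatic carbon-carbon bond becomes a double bond, an aromatic carbon-carbon bond becomes a single bond, an aromatic carbon-nitrogen bond becomes a single bond, an aromatic carbon-oxygen bond becomes a single bond and an aromatic nitrogen-oxygen bond becomes a single bond; the members are steps that start from one molecule, taken from two public data sets and computed anew. The sorting looks at the changing bonds and at which of them share an atom, at nothing beyond in the molecule; the members hold up to 10 non-hydrogen atoms.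

Now take the reactant apart with me. It is an isoxazole, a five-membered ring in which the ring oxygen is bonded to N9 and to C3. Which two atoms have to meet? C3 and N9, the two neighbours of that oxygen. C3-N9 forms as a new bond. C3-C4 drops to a single bond, C7-N9 drops to a single bond, and C7-C4 rises to a double bond. What do you have in the product? A bicycle: a three-membered ring of C3, the oxygen and N9 shares the new bond with a four-membered ring of C3, C4, C7 and N9. C3 now bears the amide group, the oxygen, N9 and C4. N9 is bonded to the oxygen, C3 and C7. C7 bears the hydroxyl group and the double bond to C4, which bears the hydrogen.

Counted from the minimum at the reactant end of the path: electronic energies, gas phase, geometries from B3LYP-D3(BJ)/def2-SVP throughout. The barrier of this step: 94.0 kcal/mol at M06-2X/def2-TZVP; 92.4 kcal/mol at ωB97M-V/def2-TZVP; the move, -1.6 kcal/mol. Of its class 33 steps are computed alike: for them that move has a median of -1.3 kcal/mol, and eight of ten lie between -1.9 kcal/mol and -1.1 kcal/mol: this step lies inside that span. For a next step of this class computed alike, add the class's median to its barrier at M06-2X/def2-TZVP and allow 0.6 kcal/mol either way for the barrier at ωB97M-V/def2-TZVP: it held in eight of ten or more of these steps. Taken as it is, this step's barrier at M06-2X/def2-TZVP misses the one at ωB97M-V/def2-TZVP by 1.6 kcal/mol; with the median added the sum reads 92.7 kcal/mol and misses by 0.3 kcal/mol: within the allowance. This step belongs to the 33 steps counted.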